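Let us start with what the forecaster has on the board, and what is missing. It sees the two drawn molecules, the list of bonds that change, the method and the medium. It sees no energy, no length, no optimised structure.

The structures first. Partner A is `CC(C)[O-:7]`, which bears O7, and partner B is `[CH3:1][F:4]`, which bears C1 and F4. The oxygen carries a formal negative charge and sits on a carbon that bears two methyl groups. The other molecule is a methyl group joined to fluorine. The whole event is `CC(C)[O-:7].[CH3:1][F:4]>>CC(C)[O:7][CH3:1].[F-:4]`: O7-C1 forms, C1-F4 breaks, and fluoride goes off with the negative charge. The products are the ether `COC(C)C` and `[F-]`.

Now the reasoning toward the barrier. The forecaster reasoned that fluoride would be a reluctant leaving group, since the carbon-fluorine bond was thought to be strong. It reasoned that this bond would have to stretch considerably before fluoride could leave. The forecaster argued that the continuum would stabilise the starting complex with its concentrated charge better than a saddle point with the charge spread over oxygen and fluorine, and that this would push the barrier up further. The forecaster judged the methyl carbon to be open to attack, so the approach itself was expected to cost next to nothing.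

Then the geometry. The forecaster pictured a displacement in which both bonds would change roughly in parallel. It expected the breaking bond to be clearly stretched from its resting length, and it expected the forming bond to stand closer to its final length than to a mere encounter distance. From those two guesses the forecaster concluded that the transition state should be central.

We turn to the optimised structures, and we take the geometry before any energy. We begin with the oxygen-carbon contact, and the saddle point has O7-C1 at 2.06 Å at the transition state. For comparison, the finished ether has O7-C1 at 1.41 Å at the product end of the path. On this distance, the blind forecast of 1.95 Å for O7-C1 at the transition state came out 0.11 Å too short, which counts as a hit.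

Next the bond to fluorine. It begins as C1-F4 at 1.41 Å at the reactant end of the path, and at the saddle point we find C1-F4 at 1.75 Å at the transition state. The forecast of 1.90 Å for C1-F4 came out 0.15 Å too long, which counts as a hit.

The vibration that carries the system over the top shows a single imaginary frequency of 595i cm-1.

How far along are the two bonds when we count in bond order? A word on definitions: bond orders are Wiberg bond orders in the IAO basis and charges are IAO charges, at B3LYP-D3(BJ)/ma-def2-SVP (with p functions on hydrogen). In these terms O7-C1 stands at 37% of its change in bond order at the transition state, and C1-F4 stands at 45% of its change in bond order. We can also write down that on average the two forming and breaking bonds stand at 41% of their change in bond order. As for where the saddle point lies on the path, the blind forecast that the transition state would be central holds: this is a central transition state.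

What remains on the whiteboard is the energy. Our convention: barriers are counted from the complex of the two partners; the geometries were optimised in that medium too; unless something else is named they are given in electronic energy, in a conductor-like polarizable continuum model of acetonitrile, at ωB97M-V/def2-TZVP//B3LYP-D3(BJ)/ma-def2-SVP (with p functions on hydrogen). Across the functionals, with the saddle point and the minima on both sides kept as optimised at B3LYP-D3(BJ)/ma-def2-SVP (with p functions on hydrogen), the barrier in electronic energy above the complex of the two partners in a conductor-like polarizable continuum model of acetonitrile comes to 12.5 kcal/mol at B3LYP-D3(BJ)/ma-def2-SVP (with p functions on hydrogen), 11.7 kcal/mol at B3LYP-D3(BJ)/def2-TZVP, 16.4 kcal/mol at M06-2X/def2-TZVP, 13.8 kcal/mol at PBE0-D3(BJ)/def2-TZVP and 14.2 kcal/mol at ωB97M-V/def2-TZVP. The step ends with a reaction energy of -25.1 kcal/mol in electronic energy between the minima at the two ends of the path at ωB97M-V/def2-TZVP//B3LYP-D3(BJ)/ma-def2-SVP (with p functions on hydrogen) in a conductor-like polarizable continuum model of acetonitrile. For the climb itself the calculation yields a barrier in electronic energy above the complex of the two partners at ωB97M-V/def2-TZVP//B3LYP-D3(BJ)/ma-def2-SVP (with p functions on hydrogen) in a conductor-like polarizable continuum model of acetonitrile that comes to 14.2 kcal/mol. Set against that number, the blind forecast of 25.0 kcal/mol for the barrier in electronic energy above the complex of the two partners at ωB97M-V/def2-TZVP//B3LYP-D3(BJ)/ma-def2-SVP (with p functions on hydrogen) in a conductor-like polarizable continuum model of acetonitrile came out 10.8 kcal/mol too high.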